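How high is the barrier of this step? The answer starts at the drawing.

`[RhH2+:5]<-1<-2(<-[P:2](C)(C)CCC[P:4]1(C)C)(<-[CH:1]([C@H]([O:3]C/C=C/c1ccc(O)cc1)c1ccc(cc1)O)=[CH2:7]2)<-[OH:6]C>>[RhH+:5]<-1([C@@H:1]([CH3:7])[C@@H](c2ccc(cc2)O)[O:3]C/C=C/c2ccc(cc2)O)(<-[P:4](CCC[P:2]1(C)C)(C)C)<-[OH:6]C`

As drawn, the step is an insertion of an alkene into one rhodium-hydrogen bond of a cationic dihydride. The ligands of Rh5 at the start include bis(dimethylphosphino)propane and methanol. P2 and P4 each hold two methyl groups, and with Rh5 and the propane chain they close a chelate ring. The neural network potential OrbMol v2 supplied the geometries and energies. Rh5 also holds H5, a further hydrogen without a label, and the alkene C1-C7 side-on. C7 is the terminal carbon of that alkene. C1 carries a stereocentre, which bears a phenol ring and the ether oxygen O3. From O3 a methylene group leads to a second alkene and a second phenol ring, and this arm stays away from the metal. H6 is the hydroxyl hydrogen of the methanol, and O3 lies in its reach. The atoms to follow are H5, C7 and C1.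

The drawing leaves several things open. Which way does the alkene face at the start? At the start the alkene is already lined up with the bond from Rh5 to H5. Where does H5 finish? At the end H5 and C7 are held by Rh5 in an agostic contact that is not drawn. What becomes of the contact between H6 and O3? The distance H6···O3 runs from 1.7 Å through 1.7 Å in the transition structure to 1.6 Å.

Now the shape at the three points. C7-H5 forms while Rh5-H5 and Rh5-C7 turn into an agostic contact. At the saddle point Rh5-H5 is 1.62 Å; it is 1.58 Å in the reactant form and 1.87 Å in the product form. In the reactant form Rh5-C7 is 2.27 Å, at the saddle point 2.24 Å, in the product form 2.34 Å. C7-H5 is 1.18 Å in the product form. The saddle-point length of C7-H5 is left out, as the method fixes it less well. The former alkene and its new hold on the metal come next. C1-C7 goes from 1.37 Å through 1.42 Å at the saddle point to 1.50 Å. Rh5-C1 moves from 2.15 Å at the saddle point to 2.07 Å in the product form. The chelate follows. In the reactant form Rh5-P4 is 2.36 Å, at the saddle point 2.31 Å, in the product form 2.22 Å. Rh5-P2 passes from 2.26 Å through 2.31 Å in the transition structure to 2.36 Å.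

Then the energies. The system is a cation with one charge, computed without a counterion. OrbMol v2 aims to copy ωB97M-V/def2-TZVPD; a small network trained at that level on like steps corrected its electronic energies. The electronic energies contain no zero-point energy, and a hydrogen moves in this step. Energies are gas-phase electronic energy, counted from the starting form. The answer to the opening question is a barrier of 3.5 kcal/mol. A single initial conformer underlies the barrier. The end lies 3.1 kcal/mol below the start. The product form faces a barrier of 6.6 kcal/mol for the way back. Forms with the ligands rearranged were not computed. The remaining steps of the cycle were not calculated.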